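Student: Can you walk me along this path, from the nitrone and the alkyne to the ring?

Tutor: Gladly, and we start at the reactant end, where the two partners stand: `C1CC1[N+:8](=[CH2:5])[O-:6]` and `Brc1ccc([C:2]#[CH:4])cc1`. The path leads to `Brc1ccc([C:2]2=[CH:4][O:6][N:8](C3CC3)[CH2:5]2)cc1`. As drawn, from left to right, this step is a 1,3-dipolar cycloaddition of a nitrone to an alkyne.

Read the nitrone atom by atom. C5 is a methylene end joined by a double bond to N8. N8 carries the formal positive charge and the cyclopropyl ring, and O6, bound to N8, carries the formal negative charge. Now read the alkyne. C2 and C4 share a triple bond, C2 bears the bromophenyl ring and C4 bears a hydrogen.

Set these beside the product. Two bonds form: C5-C2 joins the methylene carbon to the alkyne carbon that holds the bromophenyl ring, and O6-C4 joins the oxygen to the other alkyne carbon. C5-N8 drops to a single bond. C2-C4 is a triple bond on one side of the arrow and a double bond on the other. N8 and O6 carry no formal charge in the product. That product holds a five-membered ring made of C2, C4, O6, N8 and C5, with the cyclopropyl ring on N8 and the bromophenyl ring on C2.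

With the atoms named, we can follow them along the path. Energies are given in electronic energy at B3LYP-D3(BJ)/def2-SVP in the gas phase and a barrier is counted from the complex of the two partners, unless something else is named. Charges are IAO charges and bond orders are Wiberg bond orders in the IAO basis. Two pairs of atoms carry the story, C5 with C2 and O6 with C4: once 3% of the stretch of the path in which the bonds change lies behind, the electronic energy at B3LYP-D3(BJ)/def2-SVP in the gas phase has come to 9.4 kcal/mol above the complex of the two partners; C5-C2 measures 2.69 Å (bond order 0.06), O6-C4 measures 2.40 Å (0.08).

Where does the transition state lie? The transition state lies at 41% of the stretch of the path in which the bonds change. How high does it stand? The calculation gives a 17.5 kcal/mol barrier at B3LYP-D3(BJ)/def2-SVP in the gas phase, in electronic energy, above the complex of the two partners. Beside it stands a 19.9 kcal/mol barrier at ωB97M-V/def2-TZVP//B3LYP-D3(BJ)/def2-SVP in the gas phase, in electronic energy, above the complex of the two partners. How far have the two forming bonds come there? The two forming bonds have made 32% of their change in bond order at the transition state, on average: by that measure (under 40% early, over 60% late) it is early; where it lies on the way, in per cent of the stretch, is another measure. The path has a single stage.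

Now return to C5-C2 and O6-C4: once 74% of the stretch of the path in which the bonds change lies behind, the electronic energy at B3LYP-D3(BJ)/def2-SVP in the gas phase has come to 2.8 kcal/mol below the complex of the two partners; C5-C2 measures 1.80 Å (bond order 0.79), O6-C4 measures 1.68 Å (0.80). From the point at 74% of that stretch the energy has 37.4 kcal/mol yet to fall to the minimum at the product end of the path. The step as a whole shows a -40.2 kcal/mol reaction energy at B3LYP-D3(BJ)/def2-SVP in the gas phase, in electronic energy, between the minima at the two ends of the path.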